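Which bonds have to be made and broken in `CC(C)(C)/[C:8]([CH+][CH:5]=[CH2:2])=[CH:3]\Cl>>CC(C)(C)[C:8]1=C[CH+:5][CH2:2][C@@H:3]1Cl`? C2-C3 forms, and that is the one new bond, joining the methylene end C2 to C3, the carbon that bears the chlorine. No bond is drawn as breaking. C2-C5 drops to a single bond, C8-C3 drops to a single bond, and the bond from C8 to the unlabelled CH rises to a double bond. The product holds a five-membered ring with the positive charge still drawn in it. As drawn, from left to right, this step is a 4 pi electrocyclic ring closure of a pentadienyl cation.

How high is the barrier to this step? A sceptic cannot take a single figure on trust before asking two things: what kind of energy it is, and from what zero it is counted. Barriers are counted from the reactant at its lowest located minimum; unless something else is named they are given in electronic energy, in the gas phase, at ωB97M-V/def2-TZVP//B3LYP-D3(BJ)/def2-SVP. On that convention the step has a 4.6 kcal/mol barrier in electronic energy above the reactant at its lowest located minimum at ωB97M-V/def2-TZVP//B3LYP-D3(BJ)/def2-SVP in the gas phase.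

What does the vibrational zero-point term do to that figure? With it included, the step carries a 4.1 kcal/mol barrier in electronic energy with zero-point energy above the reactant at its lowest located minimum at ωB97M-V/def2-TZVP//B3LYP-D3(BJ)/def2-SVP in the gas phase. Enthalpy is the next thing to check, and going from electronic energy to enthalpy at B3LYP-D3(BJ)/def2-SVP in the gas phase lowers the barrier, counted from the reactant at its lowest located minimum, by 1.3 kcal/mol. At the level of the first figure, the step has a 3.3 kcal/mol barrier in enthalpy above the reactant at its lowest located minimum at ωB97M-V/def2-TZVP//B3LYP-D3(BJ)/def2-SVP in the gas phase.

What remains once free energy is the quantity asked for? The calculation arrives at a 5.2 kcal/mol barrier in free energy (harmonic, 1 atm) above the reactant at its lowest located minimum at ωB97M-V/def2-TZVP//B3LYP-D3(BJ)/def2-SVP in the gas phase. How much hangs on the handling of the low modes? That handling gives a 5.0 kcal/mol barrier in free energy (low modes after Grimme, 1 atm) above the reactant at its lowest located minimum at ωB97M-V/def2-TZVP//B3LYP-D3(BJ)/def2-SVP in the gas phase.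

One convention is still open. The standard state of a free energy for dissolved species is the fixed reference concentration at which every species is taken to stand, in place of a reference pressure. On that reference the step shows a 5.2 kcal/mol barrier in free energy (harmonic, 1 M) above the reactant at its lowest located minimum at ωB97M-V/def2-TZVP//B3LYP-D3(BJ)/def2-SVP in the gas phase. Its counterpart is a 5.0 kcal/mol barrier in free energy (low modes after Grimme, 1 M) above the reactant at its lowest located minimum at ωB97M-V/def2-TZVP//B3LYP-D3(BJ)/def2-SVP in the gas phase.

Where does the count begin? The path has its own minimum on the reactant side, a second place to start, and there the step shows a 2.6 kcal/mol barrier in electronic energy above the minimum at the reactant end of the path at ωB97M-V/def2-TZVP//B3LYP-D3(BJ)/def2-SVP in the gas phase.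

Where does the step lead? The calculation finds a reaction energy in electronic energy between the minima at the two ends of the path at B3LYP-D3(BJ)/def2-SVP in the gas phase that comes to -23.0 kcal/mol. The path also has a reaction energy in electronic energy between the minima at the two ends of the path at ωB97M-V/def2-TZVP//B3LYP-D3(BJ)/def2-SVP in the gas phase that comes to -27.7 kcal/mol.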